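`C[N+:9](C)([C@@H:1](CCCC#N)[CH3:7])[O-:3]`

A: Start with the drawing: `C[C@H:1]([CH2:8]CCC#N)[N+:9](C)(C)[O-:3]`. C1 bears a hydrogen, a methyl group, N9 and a carbon chain that ends in a cyano group. N9 carries two further methyl groups and O3, with a formal plus charge on N9 and a formal minus charge on O3.

B: Which carbons next to C1 have hydrogens that O3 could take?

A: Two of them. One is the methyl carbon, labelled C7 on the path that uses it, with H7 as the hydrogen that moves. The other is the methylene carbon C8, with H8 as the hydrogen that moves, and from C8 the chain runs on through two more methylene groups to the cyano group.

B: Then set out the fork.

A: The methylene hydrogen Z-alkene path is `C[C@H:1]([CH2:8]CCC#N)[N+:9](C)(C)[O-:3]>>C/[CH:1]=[CH:8]\CCC#N.C[N:9](C)[OH:3]`. The methylene hydrogen E-alkene path is `C[C@H:1]([CH2:8]CCC#N)[N+:9](C)(C)[O-:3]>>C/[CH:1]=[CH:8]/CCC#N.C[N:9](C)[OH:3]`. The methyl hydrogen path is `C[N+:9](C)([C@@H:1](CCCC#N)[CH3:7])[O-:3]>>N#CCCC[CH:1]=[CH2:7].C[N:9](C)[OH:3]`.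

B: Which bonds change on each?

A: Each path breaks two bonds and forms one. On both methylene hydrogen paths H8-O3 forms, H8-C8 breaks and C1-N9 breaks, while C8-C1 rises to a double bond. On the methyl hydrogen path H7-O3 forms, H7-C7 breaks and C1-N9 breaks, while C7-C1 rises to a double bond. The two methylene hydrogen paths share every label and differ only in the alkene they give, Z or E. All three paths give the same second product, `CN(C)O`.

B: What would one expect from the structures alone?

A: The forecaster reasoned that a hydrogen on a methyl carbon would be easier to remove than one on a methylene carbon. The forecaster thought that the methyl hydrogen path would keep the long chain away from the amine oxide group. The forecaster expected that this path would have the lowest barrier despite its less substituted alkene. The forecaster pictured the chain placed away from the methyl group on C1 for the E alkene and alongside it for the Z alkene. The forecaster reasoned that the Z arrangement would eclipse that methyl group and the chain. The forecaster expected that this eclipsing would raise the Z barrier above the E barrier. The rising order should then be the methyl hydrogen path, the E path and the Z path.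

B: Here the level is ωB97M-V/def2-TZVP//B3LYP-D3(BJ)/def2-SVP in the gas phase, energies are told in electronic energy and a barrier is measured from the reactant at its lowest located minimum, save where something else is named. The blind forecast that the barriers would rise in the order the methyl hydrogen path, the methylene hydrogen E-alkene path and the methylene hydrogen Z-alkene path stays open: the calculation does not settle it: in rising order of the barrier in electronic energy above the reactant at its lowest located minimum at ωB97M-V/def2-TZVP//B3LYP-D3(BJ)/def2-SVP in the gas phase: the methyl hydrogen path, 26.6 kcal/mol, and the methylene hydrogen E-alkene path, 27.1 kcal/mol, and the methylene hydrogen Z-alkene path, 27.1 kcal/mol, about the same.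

A: Then the structures at the saddle points deserve a look, one at a time. By bond order is meant the Wiberg bond order in the IAO basis, at B3LYP-D3(BJ)/def2-SVP.

B: Take the Z alkene.

A: The optimised structure has 1.27 Å for H8-O3 and 1.33 Å for H8-C8 and 2.10 Å for C1-N9 at the transition state of the methylene hydrogen Z-alkene path. Here H8-O3 has made 49% of its change in bond order, H8-C8 has made 50% of its change in bond order and C1-N9 has made 53% of its change in bond order. Set side by side, at the transition state of the methylene hydrogen Z-alkene path, C1-N9 and H8-O3 are about equally far along. The other pairing reads alike: at the transition state of the methylene hydrogen Z-alkene path, C1-N9 and H8-C8 are about equally far along.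

B: And the E alkene?

A: That structure has 1.29 Å for H8-O3 and 1.31 Å for H8-C8 and 2.14 Å for C1-N9 at the transition state of the methylene hydrogen E-alkene path. Here H8-O3 has made 47% of its change in bond order, H8-C8 has made 48% of its change in bond order and C1-N9 has made 57% of its change in bond order. For the moving hydrogen, H8-C8 and H8-O3 are about equally far along at the transition state of the methylene hydrogen E-alkene path.

B: Now the methyl hydrogen.

A: The calculation finds 1.27 Å for H7-O3 and 1.33 Å for H7-C7 and 2.10 Å for C1-N9 at the transition state of the methyl hydrogen path. Here H7-O3 has made 47% of its change in bond order, H7-C7 has made 49% of its change in bond order and C1-N9 has made 56% of its change in bond order. For the moving hydrogen, H7-C7 and H7-O3 are about equally far along at the transition state of the methyl hydrogen path.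

B: Where do these saddle points sit along their paths?

A: The transition state is central in all three paths.

B: How do the barriers stand against each other?

A: The barrier in electronic energy above the reactant at its lowest located minimum at ωB97M-V/def2-TZVP//B3LYP-D3(BJ)/def2-SVP in the gas phase of the methylene hydrogen Z-alkene path and that of the methyl hydrogen path lie 0.5 kcal/mol apart, which counts as about the same. The barrier in electronic energy above the reactant at its lowest located minimum at ωB97M-V/def2-TZVP//B3LYP-D3(BJ)/def2-SVP in the gas phase of the methylene hydrogen E-alkene path and that of the methyl hydrogen path lie 0.5 kcal/mol apart, which counts as about the same. The series spans a range of 0.5 kcal/mol between the lowest and the highest value of the barrier in electronic energy above the reactant at its lowest located minimum at ωB97M-V/def2-TZVP//B3LYP-D3(BJ)/def2-SVP in the gas phase in the series. The methyl hydrogen path and the methylene hydrogen Z-alkene path lie too close to name a winner.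

B: What sets the three saddle points apart in their geometry?

A: Turning to the bond that all three paths break, in rising order of the length of C1-N9 at the transition state: the methyl hydrogen path, 2.10 Å, and the methylene hydrogen Z-alkene path, 2.10 Å, about the same; the methylene hydrogen E-alkene path, 2.14 Å.

B: And the two sides of each reaction?

A: In rising order of the reaction energy in electronic energy between the separate, relaxed molecules of the two sides at ωB97M-V/def2-TZVP//B3LYP-D3(BJ)/def2-SVP in the gas phase: the methylene hydrogen E-alkene path, 5.8 kcal/mol, and the methylene hydrogen Z-alkene path, 6.7 kcal/mol, about the same; the methyl hydrogen path, 7.9 kcal/mol.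

B: What do the barriers look like at the level used for the geometries?

A: The calculation comes to a 16.2 kcal/mol barrier in electronic energy above the reactant at its lowest located minimum at B3LYP-D3(BJ)/def2-SVP in the gas phase on the methylene hydrogen Z-alkene path. Next stands a 16.9 kcal/mol barrier in electronic energy above the reactant at its lowest located minimum at B3LYP-D3(BJ)/def2-SVP in the gas phase on the methylene hydrogen E-alkene path. Beside these stands a 17.4 kcal/mol barrier in electronic energy above the reactant at its lowest located minimum at B3LYP-D3(BJ)/def2-SVP in the gas phase on the methyl hydrogen path.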